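`[Rh+2:3]<-1<-2<-3<-4(<-[cH]5[cH]4[cH]1[cH]3[cH-]52)(<-[n:2]1c([nH]c(c2c(cc(nc21)C)C)=O)-c1cc(C)c(c(C)[cH:4]1)O)[O:6]C(C)=[O:5]`

Beside the metal Rh3 sit the ring nitrogen N2 of a fused pyridopyrimidinone, the aryl ring hanging from the carbon next to that nitrogen's heterocyclic partner, and the oxygen O6, with its sister oxygen O5 one carbon away. The step is drawn here: `[Rh+2:3]<-1<-2<-3<-4(<-[cH]5[cH]4[cH]1[cH]3[cH-]52)(<-[n:2]1c([nH]c(c2c(cc(nc21)C)C)=O)-c1cc(C)c(c(C)[cH:4]1)O)[O:6]C(C)=[O:5]>>[Rh+2:3]<-1<-2<-3<-4<-5(<-[O:6]=C(C)[OH:5])(<-[cH-]6[cH]2[cH]5[cH]4[cH]36)[c:4]2c(c(c(cc2-c2[nH]c(c3c([n:2]12)nc(cc3C)C)=O)C)O)C`. Arrows in the drawing mark ligand atoms that lend electrons to the metal, and neighbouring carbons with arrows are held side-on as one unit. In the starting complex Rh3 holds cyclopentadienyl and acetate. At the start C4 touches Rh3, though the drawing shows no bond. C4 carries H4, and a methyl group sits on the neighbouring ring carbon; the carbon after that bears the hydroxyl group, and the one after that a second methyl group. The fused heterocycle has a carbonyl group, a ring nitrogen bearing hydrogen, and a pair of methyl groups on its pyridine ring. What happens here is a metalation of an aromatic carbon by rhodium, with the proton passed to a bound carboxylate. In the drawing Rh3-C4 and H4-O5 form while C4-H4 breaks. The new bond completes a five-membered ring through Rh3, N2, two carbons and C4, and in the drawn end acetic acid sits on the metal through O6, with the former H4 on O5. Opening the carboxylate chelate comes before this step and is not in the barrier. The complex holds a single positive charge, with no counterion. Energies and geometries rest on a neural network potential, OrbMol v2.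

The forecaster saw the drawing, the type of step and a note on the start, and no number. It reasoned that the start was already well along the path, with rhodium holding N2, O6 and a weak side-on contact to C4, and with O5 needing only to swing toward H4, so little reorganisation remained. The positive charge and an electron-poor metal carrying a bare unsubstituted ring seemed to acidify the hydrogen on C4, and the five-membered ring being formed looked to have a comfortable bite, which together pointed to a low barrier. Against that, it weighed the methyl group beside C4, which crowded the metal and the acetate, and the strain from twisting the aryl ring into the plane of the chelate, while the meta hydroxyl group was set aside as having little effect. It therefore placed the barrier at a modest height. For the overall change it saw a strong metal-carboxylate bond and a carbon-hydrogen bond traded for a metal-aryl bond and an oxygen-hydrogen bond; with charge separation lost at the metal, weakly held acetic acid and persisting methyl strain, it expected a step about level, tilted slightly uphill. At the transition state it pictured a shared proton transfer with the metal-carbon bond nearly formed and the carbon-hydrogen bond well stretched.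

OrbMol v2 imitates ωB97M-V/def2-TZVPD; a small network taught at this level on like steps corrected its electronic energies. Zero-point energy is left out of the electronic energies, while a hydrogen moves in this step. The measure is gas-phase electronic energy, from the first minimum. This step crosses a 4.3 kcal/mol barrier. The path began from one initial conformer. The guess for the barrier, 11.0 kcal/mol, came out 6.7 kcal/mol too high. The end lies 15.4 kcal/mol below the start. On the end minus the start the forecaster said 2.0 kcal/mol, which is 17.4 kcal/mol too high.

Now the atoms themselves. Rh3-O6 comes to 2.07 Å at the top of the barrier, against 2.02 Å in the starting form and 2.14 Å in the final form. At the top of the barrier the angle N2-Rh3-C4 is 78°, in the final form 79°. The angle O6-Rh3-C4 measures 101° at the top of the barrier. At the top of the barrier the angle C4-H4-O5 comes to 162°. H4-O5 is 1.40 Å at the top of the barrier and 0.98 Å in the final form. Rh3-C4 reads 2.23 Å at the top of the barrier, against 2.52 Å in the starting form and 2.04 Å in the final form. The guess of 2.20 Å for Rh3-C4 at the saddle ended up 0.03 Å too short. C4-H4 is 1.09 Å in the starting form and 1.28 Å at the top of the barrier. The guess of 1.35 Å for C4-H4 at the saddle ended up 0.07 Å too long.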